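`CC[N-:9]/[N+:1](C)=[N:2]/C.CO[CH:7]=[CH2:5]`

In the three-nitrogen chain, the anionic N9 carries an ethyl group, the cationic centre N1 carries a methyl group and the terminal N2 carries a methyl group of its own. On the alkene partner, C7 bears the methoxy group and C5 is a bare methylene end. The reaction as drawn is `CC[N-:9]/[N+:1](C)=[N:2]/C.CO[CH:7]=[CH2:5]>>CC[N:9]1[N:1](C)[N:2](C)[CH2:5][C@@H:7]1OC`. As drawn, from left to right, this step is a 1,3-dipolar cycloaddition of an azimine to an alkene. Two bonds form, N2-C5 and N9-C7. C5-C7 drops to a single bond, N2-N1 drops to a single bond, and the product holds a five-membered ring of N9, N1, N2, C5 and C7.

The forecaster reasoned that the azimine was a high-energy dipole with little stabilization to lose. It reasoned that the methoxy group on C7 would stabilize partial positive character there. The forecaster concluded that the barrier would be fairly low. For the overall energy, the forecaster reasoned that two new sigma bonds would replace the carbon-carbon pi bond and the delocalized dipole. It expected the lone pairs on three adjacent nitrogens to repel one another in the ring. The forecaster concluded that the step would be exothermic but trimmed by that repulsion.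

Unless something else is named, an energy here is an electronic energy at ωB97M-V/def2-TZVP on geometries from B3LYP-D3(BJ)/def2-SVP in the gas phase and a barrier is counted from the separated molecules. The endo transition state has a barrier that comes to 19.9 kcal/mol in electronic energy above the separated molecules at ωB97M-V/def2-TZVP//B3LYP-D3(BJ)/def2-SVP in the gas phase. For the height of this climb, the blind forecast of 14.0 kcal/mol for the barrier in electronic energy above the separated molecules at ωB97M-V/def2-TZVP//B3LYP-D3(BJ)/def2-SVP in the gas phase turned out 5.9 kcal/mol too low.

The next kind of energy brings a barrier that comes to 21.3 kcal/mol in electronic energy with zero-point energy above the separated molecules at ωB97M-V/def2-TZVP//B3LYP-D3(BJ)/def2-SVP in the gas phase. Going from electronic energy to electronic energy with zero-point energy at B3LYP-D3(BJ)/def2-SVP in the gas phase raises the barrier, counted from the separated molecules, by 1.4 kcal/mol. The next quantity is the heat taken up, at constant pressure, on passing from the reactants to the saddle point. The calculation arrives at a barrier that comes to 20.6 kcal/mol in enthalpy above the separated molecules at ωB97M-V/def2-TZVP//B3LYP-D3(BJ)/def2-SVP in the gas phase. Going from electronic energy to enthalpy at B3LYP-D3(BJ)/def2-SVP in the gas phase moves the barrier, counted from the separated molecules, by 0.7 kcal/mol: the two values count as about the same.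

The harmonic treatment of free energy yields a barrier that comes to 34.5 kcal/mol in free energy (harmonic, 1 atm) above the separated molecules at ωB97M-V/def2-TZVP//B3LYP-D3(BJ)/def2-SVP in the gas phase. Going from electronic energy to free energy (harmonic, 1 atm) at B3LYP-D3(BJ)/def2-SVP in the gas phase raises the barrier, counted from the separated molecules, by 14.6 kcal/mol. The treatment of low modes after Grimme yields a barrier that comes to 34.7 kcal/mol in free energy (low modes after Grimme, 1 atm) above the separated molecules at ωB97M-V/def2-TZVP//B3LYP-D3(BJ)/def2-SVP in the gas phase. Going from electronic energy to free energy (low modes after Grimme, 1 atm) at B3LYP-D3(BJ)/def2-SVP in the gas phase raises the barrier, counted from the separated molecules, by 14.8 kcal/mol. The standard state comes next. The harmonic treatment now stands at a barrier that comes to 32.6 kcal/mol in free energy (harmonic, 1 M) above the separated molecules at ωB97M-V/def2-TZVP//B3LYP-D3(BJ)/def2-SVP in the gas phase. The Grimme treatment stands at a barrier that comes to 32.8 kcal/mol in free energy (low modes after Grimme, 1 M) above the separated molecules at ωB97M-V/def2-TZVP//B3LYP-D3(BJ)/def2-SVP in the gas phase.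

Now the end of the path. The step has a reaction energy that comes to -26.0 kcal/mol in electronic energy between the minima at the two ends of the path at B3LYP-D3(BJ)/def2-SVP in the gas phase. It also has a reaction energy that comes to -31.6 kcal/mol in electronic energy between the minima at the two ends of the path at ωB97M-V/def2-TZVP//B3LYP-D3(BJ)/def2-SVP in the gas phase. The calculation adds a reaction energy that comes to -36.6 kcal/mol in electronic energy between the separate, relaxed molecules of the two sides at ωB97M-V/def2-TZVP//B3LYP-D3(BJ)/def2-SVP in the gas phase. The blind forecast of -30.0 kcal/mol for the reaction energy in electronic energy between the separate, relaxed molecules of the two sides at ωB97M-V/def2-TZVP//B3LYP-D3(BJ)/def2-SVP in the gas phase turned out 6.6 kcal/mol too high.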